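`C[CH:8](C)[C:3](O)(O)[CH:9]=O`

Bonds that change in this step: C9-H8 forms, C8-H8 breaks, C3-C9 breaks, and C3-C8 rises to a double bond. Written out with labels the step is `C[CH:8](C)[C:3](O)(O)[CH:9]=O>>C[C:8](C)=[C:3](O)O.O=[CH2:9]`.

Reading the reactant `C[CH:8](C)[C:3](O)(O)[CH:9]=O`: C3 carries two hydroxyl groups and is joined on one side to the aldehyde carbon C9 and on the other to C8, which bears two methyl groups and H8. H8 moves from C8 across to C9. C9 then leaves with its oxygen as `[CH2:9]=O`, and what remains is `C[C:8](C)=[C:3](O)O`. At the saddle point the reacting atoms H8, C8, C3 and C9 form a ring of four atoms.

Note to self on how the numbers hang together. The saddle point and the minima on both sides of it were optimised at B3LYP-D3(BJ)/def2-SVP. The two other levels are single points on those same structures. Convention for everything below: the level is B3LYP-D3(BJ)/def2-SVP in the gas phase and the energies are given in electronic energy, unless something else is named; a barrier is counted from the minimum at the reactant end of the path.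

Questions to answer here. What does leaving this level for each of the others do to the barrier, and by how much? How high is the barrier at each level? What does the reaction energy come to at each?

Shifts, taking the levels in the order of their names. With the same basis set kept, set against B3LYP-D3(BJ)/def2-SVP, B3LYP/def2-SVP//B3LYP-D3(BJ)/def2-SVP moves the barrier, counted from the minimum at the reactant end of the path, by 0.4 kcal/mol, which counts as about the same, both in electronic energy in the gas phase. For the remaining level, set against B3LYP-D3(BJ)/def2-SVP, ωB97M-V/def2-TZVP//B3LYP-D3(BJ)/def2-SVP raises the barrier, counted from the minimum at the reactant end of the path, by 3.8 kcal/mol, both in electronic energy in the gas phase.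

Now the barriers themselves, in that order. At the geometry's own level the step has a barrier of 60.8 kcal/mol in electronic energy above the minimum at the reactant end of the path at B3LYP-D3(BJ)/def2-SVP in the gas phase. The next single point yields a barrier of 61.2 kcal/mol in electronic energy above the minimum at the reactant end of the path at B3LYP/def2-SVP//B3LYP-D3(BJ)/def2-SVP in the gas phase. The third value to write down is a barrier of 64.6 kcal/mol in electronic energy above the minimum at the reactant end of the path at ωB97M-V/def2-TZVP//B3LYP-D3(BJ)/def2-SVP in the gas phase.

Reaction energies, same order, kept apart from the barriers. For the geometry's own level I note a reaction energy of 20.8 kcal/mol in electronic energy between the minima at the two ends of the path at B3LYP-D3(BJ)/def2-SVP in the gas phase. Next comes a reaction energy of 21.3 kcal/mol in electronic energy between the minima at the two ends of the path at B3LYP/def2-SVP//B3LYP-D3(BJ)/def2-SVP in the gas phase. The remaining entry is a reaction energy of 26.0 kcal/mol in electronic energy between the minima at the two ends of the path at ωB97M-V/def2-TZVP//B3LYP-D3(BJ)/def2-SVP in the gas phase.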